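What is attached to the atoms that react? The reaction as drawn is `Fc1cccc([C:2]#[N+:6][O-:3])c1.CS[C:5]#[C:4]C>>CS[c:5]1[o:3][n:6][c:2](-c2cccc(F)c2)[c:4]1C`. C2 sits between a fluorophenyl ring and N6, and N6 carries O3. In the other molecule, C4 bears a methyl group and C5 bears a methylthio group, with the sulfur bonded directly to that carbon. As drawn, from left to right, this step is a 1,3-dipolar cycloaddition of a nitrile oxide to an alkyne. Two bonds form, C2-C4 and O3-C5, and the product holds a five-membered ring of O3, N6, C2, C4 and C5.

What could be expected from these structures alone? The forecaster judged the internal alkyne a modest partner for the dipole. It reasoned that the groups on both alkyne carbons should push the barrier up. It also expected the sulfur to stabilise developing charge at C5, and that should pull the barrier back toward the middle of the range. The forecaster reasoned that the step trades pi bonding for sigma bonding. It expected the new aromatic ring to add further stabilisation.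

What must be fixed before a barrier means anything? The kind of energy, the level, the medium and the zero all have to be named. Here energies are given in electronic energy at ωB97M-V/def2-TZVP//B3LYP-D3(BJ)/def2-SVP in the gas phase and a barrier is counted from the separated molecules, unless something else is named. How high, then, is the climb? The calculation gives a 17.1 kcal/mol barrier at ωB97M-V/def2-TZVP//B3LYP-D3(BJ)/def2-SVP in the gas phase, in electronic energy, above the separated molecules. On that height, the blind forecast of 12.0 kcal/mol for the barrier in electronic energy above the separated molecules at ωB97M-V/def2-TZVP//B3LYP-D3(BJ)/def2-SVP in the gas phase turned out 5.1 kcal/mol too low.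

From where else can the count begin? The two molecules also form a complex at the reactant end of the path, and that minimum gives a 23.6 kcal/mol barrier at ωB97M-V/def2-TZVP//B3LYP-D3(BJ)/def2-SVP in the gas phase, in electronic energy, above the complex of the two partners. How far apart do the two zeros lie? Counted from the complex of the two partners the barrier in electronic energy at B3LYP-D3(BJ)/def2-SVP in the gas phase is 9.1 kcal/mol higher than counted from the separated molecules. Keep basis-set superposition in mind: with a double-zeta basis, partners that sit close use each other's basis functions, so the complex and the saddle point both come out a few kcal/mol too low relative to the separated molecules.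

What does the method contribute? Keep the structures and change the level: one set of structures, the saddle point and the minima on both sides as optimised at B3LYP-D3(BJ)/def2-SVP, gives a barrier in electronic energy above the separated molecules in the gas phase of 12.0 kcal/mol at B3LYP-D3(BJ)/def2-SVP, 18.3 kcal/mol at B3LYP/6-31G(d), 12.8 kcal/mol at PBE0-D3(BJ)/def2-SVP, 14.8 kcal/mol at PBE0-D3(BJ)/def2-TZVP and 17.1 kcal/mol at ωB97M-V/def2-TZVP. Each shift can be asked about on its own. In electronic energy in the gas phase, the change from B3LYP-D3(BJ)/def2-SVP to B3LYP/6-31G(d)//B3LYP-D3(BJ)/def2-SVP raises the barrier, counted from the separated molecules, by 6.3 kcal/mol. Next, in electronic energy in the gas phase, the change from B3LYP-D3(BJ)/def2-SVP to PBE0-D3(BJ)/def2-SVP//B3LYP-D3(BJ)/def2-SVP moves the barrier, counted from the separated molecules, by 0.8 kcal/mol: the two values count as about the same. With the triple-zeta basis, in electronic energy in the gas phase, the change from B3LYP-D3(BJ)/def2-SVP to PBE0-D3(BJ)/def2-TZVP//B3LYP-D3(BJ)/def2-SVP raises the barrier, counted from the separated molecules, by 2.8 kcal/mol.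

Last, what does a surrounding medium do to the count? At B3LYP-D3(BJ)/def2-SVP, in electronic energy, a conductor-like polarizable continuum model of acetonitrile in place of the gas phase raises the barrier, counted from the separated molecules, by 2.1 kcal/mol. Under the second model of that solvent, at B3LYP-D3(BJ)/def2-SVP, in electronic energy, the SMD (solvation model based on density) continuum model of acetonitrile in place of the gas phase raises the barrier, counted from the separated molecules, by 2.6 kcal/mol. With the other solvent, at B3LYP-D3(BJ)/def2-SVP, in electronic energy, a conductor-like polarizable continuum model of toluene in place of the gas phase raises the barrier, counted from the separated molecules, by 1.2 kcal/mol. Again under the second model, at B3LYP-D3(BJ)/def2-SVP, in electronic energy, the SMD (solvation model based on density) continuum model of toluene in place of the gas phase raises the barrier, counted from the separated molecules, by 2.4 kcal/mol.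

Where does the step lead? The path spans a -75.7 kcal/mol reaction energy at ωB97M-V/def2-TZVP//B3LYP-D3(BJ)/def2-SVP in the gas phase, in electronic energy, between the minima at the two ends of the path. The same two ends give a -69.1 kcal/mol reaction energy at B3LYP-D3(BJ)/def2-SVP in the gas phase, in electronic energy, between the minima at the two ends of the path. The two sides also show a -82.3 kcal/mol reaction energy at ωB97M-V/def2-TZVP//B3LYP-D3(BJ)/def2-SVP in the gas phase, in electronic energy, between the separate, relaxed molecules of the two sides. The blind forecast of -65.0 kcal/mol for the reaction energy in electronic energy between the separate, relaxed molecules of the two sides at ωB97M-V/def2-TZVP//B3LYP-D3(BJ)/def2-SVP in the gas phase turned out 17.3 kcal/mol too high.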